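Which bonds have to be made and broken in `C/[CH:7]=[CH:3]/[CH:2]=[CH2:8].COC[C:4](C)=[S:9]>>COC[C@@:4]1(C)[C@H:7](C)[CH:3]=[CH:2][CH2:8][S:9]1`, and what do the reacting atoms carry? Two bonds have to be made, C7-C4 and C8-S9, and none has to be broken outright: C4-S9 drops to a single bond. As drawn, from left to right, this step is a hetero-Diels-Alder reaction of a diene with a thiocarbonyl compound. The diene `[CH2:8]=[CH:2]/[CH:3]=[CH:7]/C` is a chain of five carbons: C8 is its unsubstituted methylene end, C2 and C3 are its inner carbons, and C7 is the other end, which carries a methyl group. The thiocarbonyl compound `COC[C:4](C)=[S:9]` has C4 doubly bonded to S9, and C4 carries a methyl group and a methoxymethyl group. Within the diene, C7-C3 drops to a single bond, C2-C8 drops to a single bond, and C3-C2 rises to a double bond. At the saddle point the reacting atoms form a ring of six atoms, exo with methoxymethyl as the reference group. The product `COC[C@:4]1(C)[S:9][CH2:8][CH:2]=[CH:3][C@H:7]1C` is a six-membered ring with one sulfur atom, in which C4 and C7 are now stereocentres as drawn, and C8 is a methylene group bonded to S9. Counted from the separated molecules: electronic energies, gas phase, geometries from B3LYP-D3(BJ)/def2-SVP throughout. The barrier of this step: 7.5 kcal/mol at B3LYP-D3(BJ)/def2-SVP; 10.8 kcal/mol at B3LYP-D3(BJ)/def2-TZVP; the move, +3.3 kcal/mol. The class's own record, 148 steps computed alike: a median move of +3.6 kcal/mol, eight of ten from +2.6 kcal/mol to +4.5 kcal/mol: this step lies inside that span. The barrier at B3LYP-D3(BJ)/def2-TZVP of a next step computed alike is estimated by its barrier at B3LYP-D3(BJ)/def2-SVP with the class's median added, give or take 1.0 kcal/mol: it held in eight of ten or more of these steps. Before anything is added, this step's two barriers stand 3.3 kcal/mol apart; the sum with the median is 11.1 kcal/mol, 0.3 kcal/mol the distance left: within the allowance. The 148 steps counted do not include this step.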